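What happens, bond by bond, when these two molecules meet, and how high is the barrier?

Let us take it slowly, from the drawing. Look at what sits on the reacting atoms in `FC(F)(F)c1cccc(-c2cccc[n:6]2)c1.[CH2:4]1[O:3][O:9]1>>FC(F)(F)c1cccc(-c2cccc[n+:6]2[O-:3])c1.[CH2:4]=[O:9]`. The ring nitrogen N6 has no substituent, and the ring carbon next to it carries a benzene ring, which bears a trifluoromethyl group. The partner is a three-membered ring of one carbon and two oxygens. In that ring O3 is bonded to O9 and to C4, and O9 is bonded to C4 as well. C4 is a plain methylene carbon with two hydrogens. As drawn, from left to right, this step is an oxidation of a pyridine at nitrogen to its N-oxide by a dioxirane. On the right of the arrow, O3 is bonded to N6, which carries a formal positive charge while O3 carries a formal negative one, and O9 is doubly bonded to C4. So N6-O3 forms, O3-O9 breaks, O3-C4 breaks, and O9-C4 rises to a double bond.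

From the drawing alone one would expect N6 to attack O3 and push electron density into the weak O3-O9 bond. The forecaster reasoned that O3-C4 would break only after that attack. The forecaster pictured two stages through a single transition state, with nitrogen attack and peroxide cleavage in the first and carbonyl formation in the second. The forecaster judged that a strongly exothermic step should have an early transition state. The forecaster reasoned that the trifluoromethyl group would drain electron density through the biaryl link and make N6 a weaker nucleophile. The aryl group should raise the barrier somewhat, while the very electrophilic dioxirane should keep it low.

Now let us follow the path. For the numbers that come, unless something else is named, an energy here is an electronic energy at B3LYP-D3(BJ)/def2-SVP in the gas phase and a barrier is counted from the complex of the two partners. Charges are IAO charges and bond orders are Wiberg bond orders in the IAO basis.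

Take N6-O3, O3-O9 and O3-C4 as the bonds to watch. 26% of the way along the stretch of the path in which the bonds change, the electronic energy at B3LYP-D3(BJ)/def2-SVP in the gas phase lies 13.9 kcal/mol above the complex of the two partners; N6-O3 measures 1.94 Å (bond order 0.31), O3-O9 measures 1.79 Å (0.63), O3-C4 measures 1.40 Å (0.92).

Where does the transition state lie? The transition state is reached at 40% of the stretch of the path in which the bonds change. The blind forecast that the transition state would be early holds: at the transition state the three forming and breaking bonds stand, on average, at 38% of their change in bond order; under 40% counts as early and over 60% as late, so it is early; the per cent of the stretch measures something else, the place on the way.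

How high is that transition state? The calculation finds a barrier of 25.5 kcal/mol at ωB97M-V/def2-TZVP//B3LYP-D3(BJ)/def2-SVP in the gas phase, in electronic energy, above the complex of the two partners. The level of the path's geometry yields a barrier of 16.5 kcal/mol at B3LYP-D3(BJ)/def2-SVP in the gas phase, in electronic energy, above the complex of the two partners. The blind forecast of 10.0 kcal/mol for the barrier in electronic energy above the complex of the two partners at B3LYP-D3(BJ)/def2-SVP in the gas phase proved 6.5 kcal/mol too low.

Do the bonds change together or one after the other? Along the path O3-O9 changes before O3-C4. On the shape of the path, the blind forecast that the path would run in two stages does not hold: along the path the bonds change in one stage. The forecast that N6-O3 would change before O3-C4 along the path has the numbers leaning for it: the bond orders put N6-O3 ahead, though not by enough on every measure for a firm call.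

Then come back to N6-O3, O3-O9 and O3-C4. 96% of the way along the stretch of the path in which the bonds change, the electronic energy at B3LYP-D3(BJ)/def2-SVP in the gas phase lies 24.6 kcal/mol below the complex of the two partners; N6-O3 measures 1.27 Å (bond order 1.23), O3-O9 measures 2.57 Å (0.04), O3-C4 measures 2.16 Å (0.12).

The point at 96% of that stretch is not the path's end: its energy stands 7.9 kcal/mol above the minimum at the product end of the path. The calculation gives a reaction energy of -32.5 kcal/mol at B3LYP-D3(BJ)/def2-SVP in the gas phase, in electronic energy, between the minima at the two ends of the path.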